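`N/[N:6]=[C:9](\N)[C@@H:1](O)[CH:8]=O`

On C1 of the reactant sit a hydroxyl group, a hydrogen and the formyl group whose carbon is C8; next to C1 stands C9, which bears an amino group and is doubly bonded to N6, and N6 bears a second amino group, as drawn in `N/[N:6]=[C:9](\N)[C@@H:1](O)[CH:8]=O>>N[N:6]([CH:8]=O)/[C:9](N)=[CH:1]/O`. A class means here the same pattern of bonds that form, break or change their order, between the same elements; its members are steps of two public data sets, computed anew. The reactant is an open chain and contains no ring. Its backbone runs from the formyl oxygen through C8 and C1 to C9, and from C9 through N6 to the terminal amino nitrogen. C1 is a stereocentre with four different substituents: hydrogen, hydroxyl, the formyl group and C9. C9 has three neighbours: N6, the nitrogen of its amino group and C1. N6 has two neighbours, C9 and the amino nitrogen. C8 carries a hydrogen and a doubly bonded oxygen, and its one link to the rest of the molecule is C1-C8. The change is the transfer of the formyl group from C1 to N6, across C9. C1-C8 breaks and C8-N6 forms, a new bond from the formyl carbon to the nitrogen. C1-C9 rises to a double bond and C9-N6 drops to a single bond. The hydroxyl group and both amino groups keep their places, and each hydrogen stays on its atom. At the saddle point the reacting atoms C1, C9, N6 and C8 form a ring of four atoms. In the product, N6 bears the formyl group, and the hydroxyl group stands on a carbon of the new carbon-carbon double bond; C1 is no longer a stereocentre. Barriers from the minimum at the reactant end of the path, in electronic energy, in the gas phase, on geometries optimised at B3LYP-D3(BJ)/def2-SVP. This step's barrier is 44.9 kcal/mol at M06-2X/def2-TZVP and 45.3 kcal/mol at ωB97M-V/def2-TZVP: it moves by +0.4 kcal/mol. The 282 steps of its class computed alike show -0.1 kcal/mol in the median for that change, eight of ten between -0.8 kcal/mol and +1.0 kcal/mol: this step lies inside that span. A small median move, -0.1 kcal/mol: what counts on a next step of this class computed alike is the allowance, 1.1 kcal/mol around the barrier at M06-2X/def2-TZVP with the median added: it held in eight of ten or more of these steps. For this step the sum is 44.8 kcal/mol and the barrier at ωB97M-V/def2-TZVP 45.3 kcal/mol: 0.5 kcal/mol apart, within the allowance; taken as it is, the barrier at M06-2X/def2-TZVP misses that at ωB97M-V/def2-TZVP by 0.4 kcal/mol; this step is one of the 282 steps counted.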